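Start with the drawing: `COC(=O)O[c:9]1nc[cH:3][n:6][n:7]1.c1coc([C:5]#[CH:2])c1>>COC(=O)O[c:9]1nc[cH:3][cH:2][c:5]1-c1ccco1.[N:6]#[N:7]`. In `COC(=O)O[c:9]1nc[cH:3][n:6][n:7]1`, a six-membered ring with three nitrogens, C9 carries a methyl carbonate group through its oxygen and has a ring nitrogen on each side, N7 and an unlabelled one. C3 carries a hydrogen and stands next to N6, and N6 is bonded to N7. In `[CH:2]#[C:5]c1ccco1` the alkyne is terminal: C2 carries a hydrogen, and C5 carries a furan ring, joined at the furan carbon next to its oxygen.

The step drawn here, read from left to right, is a Diels-Alder reaction of a triazine or pyridazine with an alkyne in which dinitrogen leaves in the same kinetic step. From the saddle point the path followed at this level leads down to the aromatic ring and dinitrogen and passes the bicyclic adduct's geometry without stopping at a minimum.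

C9 and C3 lie across the ring from each other, and the alkyne brings C5 and C2 to them. Two bonds form: C9-C5 and C3-C2. This pairing joins the furan-bearing alkyne carbon to the carbonate-bearing ring carbon. Two bonds break: C9-N7 and N6-C3. N6 and N7 then have no link left to the ring and leave as dinitrogen, with N7-N6 as its triple bond. C5-C2, the triple bond of the alkyne, ends up as a bond of the new ring. That ring is the pyridine of `COC(=O)O[c:9]1nc[cH:3][cH:2][c:5]1-c1ccco1`, in which C9 bears the carbonate and is bonded to C5, C5 bears the furan, and C2 and C3 each bear a hydrogen and are bonded to each other.

On geometries from B3LYP-D3(BJ)/def2-SVP throughout: electronic energies in the gas phase, with barriers from the separated molecules. From M06-2X/def2-TZVP to ωB97M-V/def2-TZVP this step's barrier goes from 25.6 kcal/mol to 25.7 kcal/mol: by +0.1 kcal/mol. Over 296 steps of the class, computed alike, that change has a median of -0.5 kcal/mol; its middle eight tenths run from -1.0 kcal/mol to -0.1 kcal/mol: this step lies over the upper end of that span. The class's median move, -0.5 kcal/mol, is slight, and the allowance is what counts; for a next step computed alike expect the barrier at ωB97M-V/def2-TZVP within 0.5 kcal/mol of its barrier at M06-2X/def2-TZVP plus the class's median: in eight of ten cases or more a counted step stayed within the allowance. Left as they are, this step's two barriers are 0.1 kcal/mol apart; the sum comes to 25.1 kcal/mol with the median, 0.6 kcal/mol away: outside the allowance; for this one step adding the median widens the miss. The 296 steps counted include this step.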